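In `C[N:8]=[N+:7]=[N-:1].C[C:9]#[C:2]c1ccco1>>C[n:8]1[n:7][n:1][c:2](-c2ccco2)[c:9]1C` the azide carries a methyl group on N8, and in `C=CC[N:8]=[N+:7]=[N-:1].C[C:9]#[C:2]c1ccco1>>C=CC[n:8]1[n:7][n:1][c:2](-c2ccco2)[c:9]1C` it carries an allyl group on the same atom. The partner is the same in both: C9 bears a methyl group and C2 bears the furan ring. N8-C9 forms and N1-C2 forms, so a ring of five atoms closes through N8, N7, N1, C2 and C9. The group that changes thus stands on N8, an atom that gains a bond. The allyl group carries its double bond one saturated carbon away from N8.

What should such a change do to the barrier? From the structures one would expect that double bond to act on the azide only weakly. The forecaster reasoned that both groups would donate to the azide about equally. It thought that a slight repulsion between the allyl chain and the methyl group on C9 would be set against a slight attraction between the allyl end and the furan ring. The forecaster concluded that the gap between the two barriers would be slight and that the barriers would be essentially the same.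

Unless the sentence names something else, read every energy as electronic energy at ωB97M-V/def2-TZVP on geometries from B3LYP-D3(BJ)/def2-SVP in the gas phase and every barrier as measured from the separated molecules. The blind forecast that the two barriers would come out about the same does not hold: the barrier in electronic energy above the separated molecules at ωB97M-V/def2-TZVP//B3LYP-D3(BJ)/def2-SVP in the gas phase for the methyl member, 21.5 kcal/mol, is higher than that for the allyl member, 18.7 kcal/mol. On the size of the difference, the blind forecast of 0.4 kcal/mol for the gap between the two barriers in electronic energy above the separated molecules at ωB97M-V/def2-TZVP//B3LYP-D3(BJ)/def2-SVP in the gas phase came out 2.4 kcal/mol too small. Going from the methyl member to the allyl member, the barrier in electronic energy above the separated molecules at ωB97M-V/def2-TZVP//B3LYP-D3(BJ)/def2-SVP in the gas phase of the allyl member lies 2.8 kcal/mol below that of the methyl member.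

What do the two new bonds look like at each transition state? The changed group stands on N8, and the question begins with N8-C9 and its partner N1-C2. The bond orders are of Wiberg's kind, in the IAO basis and the charges are IAO charges, at B3LYP-D3(BJ)/def2-SVP. N8-C9 and N1-C2 are about equally far along at the transition state of the methyl member, and N1-C2 and N8-C9 are about equally far along at the transition state of the allyl member. The transition state is early in both members. Set side by side, the two members are about the same in the share of its change in bond order that N8-C9 has made, the share of its change in bond order that N1-C2 has made, the charge on N8, the charge on C9 and the charge on C2, all at the transition state.

What sits on the far end of the azide? The terminal nitrogen N1 has its own pair of numbers. The optimised structures carry a charge of -0.14 e on N1 at the transition state of the methyl member, beside a charge of -0.16 e on N1 at the transition state of the allyl member.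

Where does the step end? Each reaction closes the same ring of five atoms, with the furan ring on C2 and the methyl group on C9. For these two products, the reaction energy in electronic energy between the separate, relaxed molecules of the two sides at ωB97M-V/def2-TZVP//B3LYP-D3(BJ)/def2-SVP in the gas phase for the methyl member, -75.8 kcal/mol, and that for the allyl member, -75.9 kcal/mol, are about the same.

And the barriers from the method that supplied the geometries? The barrier in electronic energy above the separated molecules at B3LYP-D3(BJ)/def2-SVP in the gas phase for the allyl member, 12.9 kcal/mol, is lower than that for the methyl member, 16.4 kcal/mol.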